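`Br[C:4]([CH:2]=[CH2:1])=[CH2:9].COC(=O)[CH:7]=[O:3]`

Two bonds have to be made: C1-C7 forms and C9-O3 forms. No bond is broken outright. In the diene `Br[C:4]([CH:2]=[CH2:1])=[CH2:9]`, C1-C2 drops to a single bond and C4-C9 drops to a single bond, while C2-C4 rises to a double bond. In the aldehyde `COC(=O)[CH:7]=[O:3]`, C7-O3 drops to a single bond. Bromine stays on C4, and the ester group stays on C7.

What comes out of this? The product `COC(=O)[C@H:7]1[CH2:1][CH:2]=[C:4](Br)[CH2:9][O:3]1` holds a six-membered ring with one oxygen atom, O3, between C7 and C9.

What does the saddle point look like? In the optimised structure the reacting atoms form a ring of six atoms, and the arrangement is exo. This geometry, and the minima on both sides of it, were found at B3LYP-D3(BJ)/def2-SVP in the gas phase. Every other level named below is a single point on those structures.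

How high is the barrier at each level, and how does the number differ from that of the geometry's own level? A convention comes before any energy: energies are given in electronic energy at B3LYP-D3(BJ)/def2-SVP in the gas phase, unless something else is named, and a barrier is counted from the separated molecules.

For the geometry's own level the calculation finds a barrier in electronic energy above the separated molecules at B3LYP-D3(BJ)/def2-SVP in the gas phase that comes to 14.1 kcal/mol.

What do the other levels give on these structures? With the triple-zeta basis set the computed value is a barrier in electronic energy above the separated molecules at B3LYP-D3(BJ)/def2-TZVP//B3LYP-D3(BJ)/def2-SVP in the gas phase that comes to 17.4 kcal/mol. Next comes a barrier in electronic energy above the separated molecules at M06-2X/def2-TZVP//B3LYP-D3(BJ)/def2-SVP in the gas phase that comes to 19.7 kcal/mol. Then there is a barrier in electronic energy above the separated molecules at PBE0-D3(BJ)/def2-TZVP//B3LYP-D3(BJ)/def2-SVP in the gas phase that comes to 14.6 kcal/mol. The remaining level yields a barrier in electronic energy above the separated molecules at ωB97X-D/def2-SVP//B3LYP-D3(BJ)/def2-SVP in the gas phase that comes to 18.5 kcal/mol.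

What of the energy between the two sides of the reaction? At the geometry's own level the step has a reaction energy of -33.6 kcal/mol in electronic energy between the separate, relaxed molecules of the two sides at B3LYP-D3(BJ)/def2-SVP in the gas phase. The single points give a reaction energy of -26.2 kcal/mol in electronic energy between the separate, relaxed molecules of the two sides at B3LYP-D3(BJ)/def2-TZVP//B3LYP-D3(BJ)/def2-SVP in the gas phase, then a reaction energy of -34.3 kcal/mol in electronic energy between the separate, relaxed molecules of the two sides at M06-2X/def2-TZVP//B3LYP-D3(BJ)/def2-SVP in the gas phase. The other two levels give a reaction energy of -36.7 kcal/mol in electronic energy between the separate, relaxed molecules of the two sides at PBE0-D3(BJ)/def2-TZVP//B3LYP-D3(BJ)/def2-SVP in the gas phase and a reaction energy of -39.0 kcal/mol in electronic energy between the separate, relaxed molecules of the two sides at ωB97X-D/def2-SVP//B3LYP-D3(BJ)/def2-SVP in the gas phase.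

How does each barrier stand against that of the geometry's own level? The levels are taken in the same order. In electronic energy in the gas phase, the change from B3LYP-D3(BJ)/def2-SVP to B3LYP-D3(BJ)/def2-TZVP//B3LYP-D3(BJ)/def2-SVP raises the barrier, counted from the separated molecules, by 3.3 kcal/mol. In electronic energy in the gas phase, the change from B3LYP-D3(BJ)/def2-SVP to M06-2X/def2-TZVP//B3LYP-D3(BJ)/def2-SVP raises the barrier, counted from the separated molecules, by 5.6 kcal/mol. In electronic energy in the gas phase, the change from B3LYP-D3(BJ)/def2-SVP to PBE0-D3(BJ)/def2-TZVP//B3LYP-D3(BJ)/def2-SVP moves the barrier, counted from the separated molecules, by 0.4 kcal/mol, which counts as about the same. In electronic energy in the gas phase, the change from B3LYP-D3(BJ)/def2-SVP to ωB97X-D/def2-SVP//B3LYP-D3(BJ)/def2-SVP raises the barrier, counted from the separated molecules, by 4.3 kcal/mol.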